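Bonds to make and break, by atom label, in `FC(F)c1ccc([C:4]2=[CH:2][C:8](=[O:9])[C:3](=[O:5])[O:10]2)cc1>>FC(F)c1ccc([C:4]([CH:2]=[C:8]=[O:9])=[O:10])cc1.[C-:3]#[O+:5]`. The step drawn here, read from left to right, is a loss of carbon monoxide from a furan-2,3-dione to an alpha-oxoketene.

Left side, one molecule: a five-membered ring of four carbons and one oxygen, bearing a benzene ring with a difluoromethyl group para to the link. Labels round that ring: O10 is bonded to C3 and C4, C4 has a double bond to C2, C2 is bonded to C8, and C8 to C3. C8 and C3 are neighbouring carbonyl carbons, with O9 on C8 and O5 on C3. C2 carries one hydrogen and C4 carries the aryl group. Right side, two molecules: the open-chain ketene `O=C=CC(=O)c1ccc(C(F)F)cc1` and carbon monoxide `[C-:3]#[O+:5]`, made up of C3 and O5.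

Breaking: O10-C3 and C3-C8. Both sit at C3, so C3 leaves with O5 as one unit and the ring opens to a chain. C3 has three bonded partners on the left (O5, O10, C8) and one on the right (O5). Forming: no bond between atoms that are apart on the left. The remaining changes in the drawing are changes of bond multiplicity. O10-C4 rises to a double bond, and C4 is then a ketone carbon. O10, a ring oxygen on the left, is the ketone oxygen on the right. C2-C4 drops to a single bond. C8-C2 rises to a double bond, and C8 then has double bonds to both O9 and C2. C3-O5 is drawn double on the left and triple on the right, with a formal minus charge on C3 and a formal plus charge on O5.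

Reaction energies are differences between the separate, relaxed molecules of the two sides; the geometries come from B3LYP-D3(BJ)/def2-SVP and stay the same at both levels; all energies are electronic energies in the gas phase. The reaction energy of this step is 22.0 kcal/mol at B3LYP-D3(BJ)/def2-SVP, 13.9 kcal/mol at ωB97M-V/def2-TZVP; that is a shift of -8.1 kcal/mol. Within the class, over 350 counted steps, the shift has a median of -8.0 kcal/mol, eight of ten from -8.7 kcal/mol to -6.3 kcal/mol; this step, one of those counted, lies inside that span. For a further step of this class, the class's rule gives that step's reaction energy at ωB97M-V/def2-TZVP as the one at B3LYP-D3(BJ)/def2-SVP less 8.0 kcal/mol, with a margin of 1.7 kcal/mol, as far as that span reaches from the median; such a margin covers the move from one level to the other and says nothing of the error left at the second. Worked on this step, 22.0 kcal/mol less 8.0 kcal/mol makes 14.0 kcal/mol; at ωB97M-V/def2-TZVP the calculation gives 13.9 kcal/mol, a gap of 0.1 kcal/mol, inside the margin.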